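`CC/[CH:7]=[CH:5]/[CH:6]=[O:1].CO[C:8](C)=[CH2:9]`

Reading the drawing before anything else. The ethyl group sits on C7, and C7 is double-bonded to C5. C5 is joined to C6, the aldehyde carbon, and O1 is its carbonyl oxygen. C6 carries one hydrogen. On the other partner, C8 bears a methyl group and a methoxy group, and C9 is a bare methylene end.

The step as drawn: `CC/[CH:7]=[CH:5]/[CH:6]=[O:1].CO[C:8](C)=[CH2:9]>>CC[C@H:7]1[CH:5]=[CH:6][O:1][C@@:8](C)(OC)[CH2:9]1`.

The step drawn here, read from left to right, is a hetero-Diels-Alder reaction of a heterodiene with an alkene.

Two bonds form, C7-C9 and O1-C8. C5-C6 rises to a double bond, while C7-C5, C6-O1 and C9-C8 each drop to a single bond. The new ring in the drawn product holds six atoms: C7, C5, C6, O1, C8 and C9.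

Now the reasoning from the structures alone. From the structures one would expect the methoxy group on C8 to push electron density onto C9. C9 would then be the nucleophilic end and C7 the electrophilic end. The forecaster reasoned that C7-C9 would therefore run ahead. It reasoned that O1-C8 would lag, since O1 should be only a weak nucleophile. The forecaster judged that the methoxy group would govern the height of the barrier. The forecaster judged that the transition state would be central because C7-C9 would already have to shorten there. The forecaster expected no intermediate and a single smooth stage through one transition state.

Note to self on conventions: the setting, unless another is named: electronic energy, B3LYP-D3(BJ)/def2-SVP, the gas phase, with a barrier measured from the complex of the two partners. Also, bond orders are Wiberg bond orders in the IAO basis.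

Take C7-C9 and O1-C8 on the climb: at 26% of the stretch of the path in which the bonds change, the electronic energy at B3LYP-D3(BJ)/def2-SVP in the gas phase is 13.2 kcal/mol above the complex of the two partners, with C7-C9 at 2.18 Å (bond order 0.29), O1-C8 at 2.61 Å (0.07).

Where does the transition state lie? The transition state comes at 38% of the stretch of the path in which the bonds change.

How high is the saddle point? The calculation gives a 19.4 kcal/mol barrier in electronic energy above the complex of the two partners at ωB97M-V/def2-TZVP//B3LYP-D3(BJ)/def2-SVP in the gas phase. Beside it stands a 15.5 kcal/mol barrier in electronic energy above the complex of the two partners at B3LYP-D3(BJ)/def2-SVP in the gas phase. The blind forecast of 20.0 kcal/mol for the barrier in electronic energy above the complex of the two partners at B3LYP-D3(BJ)/def2-SVP in the gas phase was 4.5 kcal/mol too high.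

Its position next: the blind forecast that the transition state would be central does not hold: the two forming bonds have made 33% of their change in bond order at the transition state, on average: by that measure (under 40% early, over 60% late) it is early; where it lies on the way, in per cent of the stretch, is another measure.

Do C7-C9 and O1-C8 change together or one after the other? The blind forecast that C7-C9 would change before O1-C8 along the path holds: along the path C7-C9 changes before O1-C8. C7-C9 reaches half of its change at 37% of the stretch of the path in which the bonds change, and O1-C8 reaches half of its change at 72% of that stretch.

As for the shape of the path, the blind forecast that the path would run in one stage holds: along the path the bonds change in one stage.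

Then C7-C9 and O1-C8 once more: at 51% of the stretch of the path in which the bonds change, the electronic energy at B3LYP-D3(BJ)/def2-SVP in the gas phase is 12.3 kcal/mol above the complex of the two partners, with C7-C9 at 1.73 Å (bond order 0.78), O1-C8 at 2.41 Å (0.22).

The path goes on beyond the point at 51% of that stretch: the energy there is still 38.1 kcal/mol above the minimum at the product end of the path. The step comes out with a reaction energy of -25.8 kcal/mol in electronic energy between the minima at the two ends of the path at B3LYP-D3(BJ)/def2-SVP in the gas phase.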